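`c1ccc(-c2cc[c:4]([N+:2]#[C-:5])cc2)nc1`

The question is which bonds change in this step and how high its barrier is. The reacting atoms are C4, a carbon of a benzene ring, and the pair N2 and C5 of the isocyano group that C4 carries: `c1ccc(-c2cc[c:4]([N+:2]#[C-:5])cc2)nc1>>c1ccc(-c2cc[c:4]([C:5]#[N:2])cc2)nc1`. As drawn, from left to right, this step is a rearrangement of an isocyanide to a nitrile. In the reactant `[C-:5]#[N+:2][c:4]1ccc(-c2ccccn2)cc1`, C4 is bonded to N2, so the group is attached through its nitrogen. N2 bears the formal positive charge and C5, the terminal atom, bears the formal negative charge, with a triple bond between the two. C5 carries no hydrogen and no other substituent. The two ring neighbours of C4 each bear a hydrogen. The benzene ring has one other substituent, a pyridine ring, on the carbon para to C4. That pyridine ring has six ring atoms, five carbons and one nitrogen, and it is joined through the carbon next to its ring nitrogen. No atom of the pyridine ring takes part in the bond changes as drawn, and no hydrogen does. Two bonds change, both at C4: C4-N2 breaks and C4-C5 forms. The triple bond between N2 and C5 is drawn on both sides. Reactant and product are isomers, and the substituent stays para to the pyridine ring. In the product `[N:2]#[C:5][c:4]1ccc(-c2ccccn2)cc1`, the new C4-C5 bond joins the ring to carbon: C5 now bears C4 and N2, N2 is the terminal atom, and neither carries a formal charge. On geometries from B3LYP-D3(BJ)/def2-SVP throughout: electronic energies in the gas phase, with barriers from the reactant at its lowest located minimum. This step's barrier reads 42.1 kcal/mol at B3LYP-D3(BJ)/def2-SVP and 39.3 kcal/mol at B3LYP-D3(BJ)/def2-TZVP, a move by -2.8 kcal/mol. Over 192 steps of the class, computed alike, that change has a median of -2.8 kcal/mol; its middle eight tenths run from -3.4 kcal/mol to -2.5 kcal/mol: this step lies inside that span. Add the class's median to a barrier at B3LYP-D3(BJ)/def2-SVP: in eight of ten or more of these steps the sum lay within 0.6 kcal/mol of the barrier at B3LYP-D3(BJ)/def2-TZVP; on a next step of the class allow for as much. For this step the sum is 39.3 kcal/mol and the barrier at B3LYP-D3(BJ)/def2-TZVP 39.3 kcal/mol: 0.0 kcal/mol apart, within the allowance.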